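In `C[Se@@:1](=[O:5])[CH2:6]/[CH:7]=[CH:3]/c1ccccn1>>C[Se:1][O:5][C@@H:3](c1ccccn1)[CH:7]=[CH2:6]`, C3-O5 forms. C6-Se1 breaks. As drawn, from left to right, this step is a [2,3]-sigmatropic rearrangement of an allylic sulfoxide or selenoxide (the Mislow-Evans type). The reactant is a selenoxide. Its Se1 carries a methyl group, the oxygen O5 through a double bond, and the methylene carbon C6, and it is drawn with a defined configuration. C6 is joined to C7, and C7 is joined by a double bond to C3, with C6 and the pyridine ring drawn on opposite sides of that double bond. C3 and C7 each carry one hydrogen. The pyridine ring, six atoms with one nitrogen among them, is bonded to C3 through the ring carbon next to that nitrogen. The methyl group and the pyridine ring stay outside the list of changing bonds. O5 starts on Se1 and ends on C3, at the other end of the three-carbon chain from C6. Three further bonds change in the same step. C7-C6 rises to a double bond. C3-C7 drops to a single bond. Se1-O5 drops to a single bond. At the saddle point the reacting atoms Se1, O5, C3, C7 and C6 form a ring of five atoms. In the product, C3 bears O5, the pyridine ring, a hydrogen and C7, and it is drawn with a defined configuration. C6 is now a terminal methylene end, and Se1 bears the methyl group and O5. Barriers from the reactant at its lowest located minimum, in electronic energy, in the gas phase, on geometries optimised at B3LYP-D3(BJ)/def2-SVP. From M06-2X/def2-TZVP to ωB97M-V/def2-TZVP this step's barrier goes from 17.3 kcal/mol to 16.9 kcal/mol: by -0.4 kcal/mol. Eight of ten of the 99 steps of its class computed alike show a move between -0.2 kcal/mol and +1.0 kcal/mol, with a median of +0.4 kcal/mol: this step lies under the lower end of that span. A small median move, +0.4 kcal/mol: what counts on a next step of this class computed alike is the allowance, 0.6 kcal/mol around the barrier at M06-2X/def2-TZVP with the median added: it held in eight of ten or more of these steps. This step's own sum, 17.7 kcal/mol, misses its barrier at ωB97M-V/def2-TZVP by 0.8 kcal/mol: more than the allowance; without the median added the miss is 0.4 kcal/mol; this step is one of the 99 steps counted.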